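How can one saddle point have several barriers, and which number is the barrier of this step?

Let's begin with the step as drawn: `C[C:2](C)([CH2:8]C(F)(F)F)[N+:4](=[O:7])[O-:6]>>C[C:2](C)=[CH:8]C(F)(F)F.[N:4](=[O:7])[OH:6]`. C2 carries two methyl groups and, through N4, the nitro group, whose oxygens are O6 and O7. Next to C2 stands C8, a methylene carbon that bears H8 and the trifluoromethyl group. Reading across the arrow, H8-O6 forms, while H8-C8 and C2-N4 both break, and C2-C8 rises to a double bond. The nitro group leaves with the former H8 on O6, and the carbon skeleton stays behind as an alkene.

As drawn, from left to right, this step is a five-centre loss of nitrous acid from a nitroalkane.

Now to your question. A barrier is a difference between the saddle point and the reactant, and that difference can be counted in several kinds of energy. How high does the saddle point stand in the barest kind? And where does the barrier land at each step as we move on from there?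

What follows is electronic energy at ωB97M-V/def2-TZVP on geometries from B3LYP-D3(BJ)/def2-SVP in the gas phase, with each barrier counted from the reactant at its lowest located minimum, wherever nothing else is named. On that footing, the step has a barrier of 44.2 kcal/mol above the reactant at its lowest located minimum, in electronic energy at ωB97M-V/def2-TZVP//B3LYP-D3(BJ)/def2-SVP in the gas phase.

The next kind of energy brings in the vibrations at their zero point, and here the calculation finds a barrier of 39.1 kcal/mol above the reactant at its lowest located minimum, in electronic energy with zero-point energy at ωB97M-V/def2-TZVP//B3LYP-D3(BJ)/def2-SVP in the gas phase. Moving on to enthalpy, the step shows a barrier of 39.4 kcal/mol above the reactant at its lowest located minimum, in enthalpy at ωB97M-V/def2-TZVP//B3LYP-D3(BJ)/def2-SVP in the gas phase. Free energy comes next, and there the same saddle point stands at a barrier of 38.7 kcal/mol above the reactant at its lowest located minimum, in free energy (harmonic, 1 atm) at ωB97M-V/def2-TZVP//B3LYP-D3(BJ)/def2-SVP in the gas phase.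

One choice inside free energy concerns the soft vibrations. The treatment of low modes after Grimme gives each vibration an entropy between that of a harmonic oscillator and that of a free rotor, the softer the vibration the closer to the rotor, while zero-point energy and enthalpy stay harmonic. With that treatment, the step has a barrier of 38.6 kcal/mol above the reactant at its lowest located minimum, in free energy (low modes after Grimme, 1 atm) at ωB97M-V/def2-TZVP//B3LYP-D3(BJ)/def2-SVP in the gas phase.

The remaining choice is the standard state. Passing to the other standard state, the harmonic treatment gives a barrier of 38.7 kcal/mol above the reactant at its lowest located minimum, in free energy (harmonic, 1 M) at ωB97M-V/def2-TZVP//B3LYP-D3(BJ)/def2-SVP in the gas phase. The treatment of low modes, on the same standard state, gives a barrier of 38.6 kcal/mol above the reactant at its lowest located minimum, in free energy (low modes after Grimme, 1 M) at ωB97M-V/def2-TZVP//B3LYP-D3(BJ)/def2-SVP in the gas phase.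

Each of these numbers belongs to the one saddle point, and each is correct for the kind of energy named beside it. That is why a barrier needs its label whenever you quote it.

Finally, let's see where the step leads. The path has an 18.6 kcal/mol reaction energy between the minima at the two ends of the path, in electronic energy at B3LYP-D3(BJ)/def2-SVP in the gas phase. The step also has a 16.0 kcal/mol reaction energy between the minima at the two ends of the path, in electronic energy at ωB97M-V/def2-TZVP//B3LYP-D3(BJ)/def2-SVP in the gas phase.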